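Four bonds change in `CC[CH:4]=[C:5]=O.CC(C)(C)[CH:3]=[C:8]=O>>CC[C@H:4]1[C:5](=O)[C@H:3](C(C)(C)C)[C:8]1=O`. C4-C8 forms and C5-C3 forms, and these two new bonds join the two molecules. C4-C5 drops to a single bond, and C3-C8 drops to a single bond.

The step drawn here, read from left to right, is a [2+2] cycloaddition of two ketenes to a cyclobutane-1,3-dione.

The ring of `CC[C@H]1C(=O)[C@H](C(C)(C)C)C1=O` has four carbon atoms, with an ethyl group and a tert-butyl group on ring carbons that share no bond, and a carbonyl group on each of the other two.

How high is the barrier of this step? One saddle point can carry several correct numbers. So which quantity is being quoted, what becomes of the number as the kind of energy changes, and what becomes of it on the same geometries at other levels?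

The first question needs a convention: unless something else is named, an energy here is an electronic energy at ωB97M-V/def2-TZVP on geometries from B3LYP-D3(BJ)/def2-SVP in the gas phase, and a barrier is counted from the separated molecules. Taken on that footing, the step has a barrier of 18.0 kcal/mol in electronic energy above the separated molecules at ωB97M-V/def2-TZVP//B3LYP-D3(BJ)/def2-SVP in the gas phase.

What does each further kind of energy give? The walk begins with the zero-point energy. The step has a barrier of 19.5 kcal/mol in electronic energy with zero-point energy above the separated molecules at ωB97M-V/def2-TZVP//B3LYP-D3(BJ)/def2-SVP in the gas phase.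

What is the next kind along the walk? For this saddle point the calculation gives a barrier of 18.9 kcal/mol in enthalpy above the separated molecules at ωB97M-V/def2-TZVP//B3LYP-D3(BJ)/def2-SVP in the gas phase.

Free energy is the following kind, taken first with all modes harmonic and a pressure as its reference. The step has a barrier of 32.5 kcal/mol in free energy (harmonic, 1 atm) above the separated molecules at ωB97M-V/def2-TZVP//B3LYP-D3(BJ)/def2-SVP in the gas phase.

What happens when the low modes are treated differently? The same saddle point then carries a barrier of 33.0 kcal/mol in free energy (low modes after Grimme, 1 atm) above the separated molecules at ωB97M-V/def2-TZVP//B3LYP-D3(BJ)/def2-SVP in the gas phase.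

One choice remains among the free energies. The standard state of a free energy for dissolved molecules fixes a reference concentration for each species, in place of a reference pressure. With the harmonic modes, the step has a barrier of 30.6 kcal/mol in free energy (harmonic, 1 M) above the separated molecules at ωB97M-V/def2-TZVP//B3LYP-D3(BJ)/def2-SVP in the gas phase. With the low modes after Grimme, the calculation arrives at a barrier of 31.1 kcal/mol in free energy (low modes after Grimme, 1 M) above the separated molecules at ωB97M-V/def2-TZVP//B3LYP-D3(BJ)/def2-SVP in the gas phase.

Now the second variable: what do other levels give on unchanged geometries? With the saddle point and the minima on both sides kept as optimised at B3LYP-D3(BJ)/def2-SVP, the barrier in electronic energy above the separated molecules in the gas phase comes to 14.0 kcal/mol at B3LYP-D3(BJ)/def2-SVP, 18.1 kcal/mol at M06-2X/6-311+G(d,p), 19.3 kcal/mol at M06-2X/def2-TZVP, 11.1 kcal/mol at PBE0-D3(BJ)/def2-SVP and 18.0 kcal/mol at ωB97M-V/def2-TZVP.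

Each of these can also be read as a shift from the level of the geometries themselves. In electronic energy in the gas phase, the change from B3LYP-D3(BJ)/def2-SVP to M06-2X/6-311+G(d,p)//B3LYP-D3(BJ)/def2-SVP raises the barrier, counted from the separated molecules, by 4.2 kcal/mol. Likewise, in electronic energy in the gas phase, the change from B3LYP-D3(BJ)/def2-SVP to M06-2X/def2-TZVP//B3LYP-D3(BJ)/def2-SVP raises the barrier, counted from the separated molecules, by 5.4 kcal/mol. For the remaining level, in electronic energy in the gas phase, the change from B3LYP-D3(BJ)/def2-SVP to PBE0-D3(BJ)/def2-SVP//B3LYP-D3(BJ)/def2-SVP lowers the barrier, counted from the separated molecules, by 2.9 kcal/mol.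

Where does the step lead once the four-membered ring has closed? The path ends at the dione with a reaction energy of -26.7 kcal/mol in electronic energy between the minima at the two ends of the path at ωB97M-V/def2-TZVP//B3LYP-D3(BJ)/def2-SVP in the gas phase. Beside it stands a reaction energy of -26.4 kcal/mol in electronic energy between the minima at the two ends of the path at B3LYP-D3(BJ)/def2-SVP in the gas phase.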